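The forecaster in this case could see the structures, the bonds that change and what was asked, and could see no number from the calculation. No energy, distance or bond order was in its view. The reaction as drawn is `CC(C)(C)O[C@:2](Oc1ccccc1)([N@H+:6]1CCC[C@]12CCN(c1cc(C3CCCC3)nc(N)n1)C2)[O-:11].[nH:1]1cccc[c:10]1=[O:7]>>c1(nc(nc(c1)N1CC[C@]2(CCC[N:6]2[C@:2](Oc2ccccc2)([OH:11])OC(C)(C)C)C1)N)C1CCCC1.c1[n:1][c:10](ccc1)[OH:7]`. As drawn, the step is a proton relay via 2-pyridone that turns a zwitterionic tetrahedral adduct into the neutral one. In the substrate, C2 carries a tert-butoxy group, a phenoxy group, N6 and O11. O11 bears a formal negative charge, and N6 bears H6 and a formal positive charge. The framework of the substrate is two five-membered rings sharing one carbon, and the nitrogen of the second ring bears an aminopyrimidine with a cyclopentyl group. In the pyridone, the ring atom N1 bears H1, and its neighbour C10 bears O7 as a carbonyl oxygen. Between the two sides of the drawing, O11-H1 and H6-O7 form, and N6-H6 and N1-H1 break. In the products, both charges of the substrate are gone, and O7 is a hydroxyl oxygen on a pyridine ring.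

The forecaster reasoned that the charge-separated adduct would be very poorly stabilised in the gas phase. It thought the oxyanion on C2 extremely basic and the ammonium proton strongly acidic. The forecaster mistook the hydroxypyridine for the less favoured tautomer, though in the gas phase it is slightly more stable than the pyridone, and concluded that neutralising both charges should release energy even after paying that supposed cost. From this it inferred that the transition state should resemble the reactants. The forecaster also reasoned that zero-point loss in the transferring stretches would reduce the barrier further.

On the two proton transfers, the forecaster argued that the oxyanion would supply the driving force and that H1 should move first. The proton should then be partly shared with O11 in the transition structure. That motion should build negative charge on the pyridone and make O7 basic enough to pull on H6 afterwards. The forecaster concluded that N1-H1 should be stretched further at the transition state than N6-H6.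

The origin of the structures and energies is a neural network potential named OrbMol v2. The measure is gas-phase free energy (298 K and 1 atm, Grimme's treatment of low modes), from the path's first minimum; at the reactant end the molecules form one complex. For the height of this step the computation shows a 3.9 kcal/mol barrier. The blind forecast of 3.0 kcal/mol for the barrier proved 0.9 kcal/mol too low. The start is one located arrangement of the partners, in one conformer, which need not be the lowest.

The geometry comes next, with the bonds that form. In the computed structures they reach O11-H1 at 0.99 Å at the product end and H6-O7 at 1.00 Å at the product end of the path. H6-O7 in the transition structure, 1.48 Å, is longer than O11-H1, 1.14 Å. GFN2-xTB supplied the Wiberg bond orders. Of the bonds that form, the computed saddle point carries O11-H1 with a bond order of 0.53 at the transition state and H6-O7 with a bond order of 0.20. Of the bonds that break, the same structure carries N6-H6 with a bond order of 0.69 and N1-H1 with a bond order of 0.34. Beside these stand C2-O11 with a bond order of 1.12 and O7-C10 with a bond order of 1.38.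

The lengths of the breaking bonds remain, beginning with the ammonium nitrogen of the substrate. There the computation finds N6-H6 at 1.04 Å at the reactant end of the path. Next comes N6-H6 at 1.10 Å at the saddle. The forecast of 1.12 Å for N6-H6 proved 0.02 Å too long. On the pyridone side, the computed geometry has N1-H1 measuring 1.04 Å at the path's reactant end. Beside it stands N1-H1 at 1.38 Å at the transition state. The guess of 1.25 Å for N1-H1 came out 0.13 Å too short. The potential was fitted to ωB97M-V/def2-TZVPD. A shift fitted to DFT on like steps lowered the energy of the saddle point by three tenths of a kcal/mol.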